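`C[C:9](c1ccccc1)=[N+:6]=[N-:7].[CH:4]#[CH:5]>>C[C@:9]1(c2ccccc2)[N:6]=[N:7][CH:5]=[CH:4]1`

`COC(=O)[C:9](C)=[N+:6]=[N-:7].[CH:4]#[CH:5]>>COC(=O)[C@:9]1(C)[N:6]=[N:7][CH:5]=[CH:4]1`

Each of the two reactions drawn here, read from left to right, is a 1,3-dipolar cycloaddition of a diazo compound to an alkyne.

Note to self: the alkyne partner and the diazo core stay the same in both. The partner is ethyne, with C4 and C5 joined by a triple bond. Each diazo compound has a methyl group on its diazo carbon C9, and C9 carries the two nitrogens, N6 attached to it and N7 at the terminal end.

The bond changes are shared by the phenyl member and the methoxycarbonyl member. C9-C4 forms and N7-C5 forms, and no bond is drawn as breaking. C9-N6 drops to a single bond. C4-C5, triple in ethyne, is drawn double in the product.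

The one changed group stands on C9: a phenyl ring in the phenyl member, a methyl ester group attached through its carbonyl carbon in the methoxycarbonyl member. It sits directly on a reacting atom, the carbon at one end of the new bond C9-C4, and stays outside the new ring.

Each product is a five-membered ring running C9, N6, N7, C5, C4, with two adjacent nitrogens. In it, C9 has four different neighbours: the methyl group, the changed group, N6 and C4.

Either member's barrier starts from the separated molecules; every barrier below is an electronic energy in the gas phase; no lower barrier is named where the two lie within 1.0 kcal/mol; the energies at both levels rest on the geometries optimised at B3LYP-D3(BJ)/def2-SVP.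

The phenyl member's barrier stands at 11.6 kcal/mol and the methoxycarbonyl member's at 13.3 kcal/mol at B3LYP-D3(BJ)/def2-SVP: the phenyl member has the lower barrier, by 1.7 kcal/mol.

At ωB97M-V/def2-TZVP one finds a barrier of 14.5 kcal/mol for the phenyl member and of 16.8 kcal/mol for the methoxycarbonyl member, a gap of 2.3 kcal/mol with the phenyl member as the lower.

Going from B3LYP-D3(BJ)/def2-SVP to ωB97M-V/def2-TZVP, the barrier of the phenyl member moves by +2.9 kcal/mol, that of the methoxycarbonyl member by +3.5 kcal/mol; the gap, the methoxycarbonyl member's barrier less the phenyl member's, goes from +1.7 kcal/mol to +2.3 kcal/mol: a move of 0.6 kcal/mol.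

For the 327 pairs counted in this class, which 313 reactions make up, a single barrier moves by a median of 3.5 kcal/mol, the gap of a pair by a median of 0.4 kcal/mol, signs left aside; eight of ten gaps stay within 1.1 kcal/mol; 226 of the pairs have a gap that is called at B3LYP-D3(BJ)/def2-SVP: at ωB97M-V/def2-TZVP the order is kept in 209 of these, turned round in 4 and too close to call in 13; the count takes in this pair too.

For a further pair of this class, the gap at ωB97M-V/def2-TZVP is estimated as the gap at B3LYP-D3(BJ)/def2-SVP, plus or minus 1.1 kcal/mol in eight cases of ten; a barrier by itself moves by 3.5 kcal/mol in the median, at least twice as far as a gap (0.4 kcal/mol); these numbers are on the change of level alone, not on how true either level is.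

This pair's gap moves by 0.6 kcal/mol, within the allowance of 1.1 kcal/mol; the pair's order holds: the phenyl member has the lower barrier at B3LYP-D3(BJ)/def2-SVP and at ωB97M-V/def2-TZVP.

How often such an estimate holds was counted on some computed cases of the class; for further cases it may hold less often.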